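How far, and which way, is the barrier of this step corrected, and what margin do I keep on a further step like it?

Let's start with what the drawing puts at the reacting atoms: `C[CH2:9]C.N[NH:1][CH:5]=O>>C[CH:9](C)[CH:5]=O.N[NH2:1]`. This step is classed by the bonds that change in it: a carbon-carbon bond forms, a hydrogen-nitrogen bond forms, a carbon-hydrogen bond breaks and a carbon-nitrogen bond breaks; the other members are steps that start from two molecules, taken from a public data set and computed anew, that share this pattern. The class takes in which changing bonds share an atom and leaves out all else in a structure; in size the members go up to 10 non-hydrogen atoms.

The molecule on the left is propane. Its central carbon, C9, carries two methyl groups and two hydrogens, and one of those hydrogens is H9. This molecule holds only carbon and hydrogen. The partner is formic hydrazide, and neither molecule carries a formal charge as drawn. In the partner, C5 is the carbon of a formyl group: it carries a doubly bonded oxygen and one hydrogen, and its remaining single bond goes to N1. N1 carries one hydrogen of its own and an amino group.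

In the step, C9-H9 breaks and N1-C5 breaks, while C9-C5 forms and H9-N1 forms. Each of the four reacting atoms stands in two of these changing bonds. At the saddle point, C9, H9, N1 and C5 form a ring of four atoms. The products are isobutyraldehyde, in which C9 now bears the formyl group, and hydrazine, in which N1 now bears the former H9.

Both barriers count from the separated molecules, at B3LYP-D3(BJ)/def2-SVP in the gas phase, with geometries and harmonic frequencies of that level; in this class two molecules meet at the saddle point. The zero-point energy is the vibrational energy left at absolute zero; the saddle point's share less the starting point's is added to the electronic barrier. This step has an electronic barrier of 74.3 kcal/mol; with zero-point energy it stands at 72.4 kcal/mol: a correction of -1.9 kcal/mol. Counted over 130 of the class's steps, the correction has a median of -1.6 kcal/mol; the middle four fifths reach from -2.6 kcal/mol to -0.4 kcal/mol; the step told here lies inside that range. Taking 1.6 kcal/mol off the electronic barrier of each of these steps gave the one with zero-point energy to within 1.2 kcal/mol in at least four cases in five: the margin to keep. Here: 72.7 kcal/mol with the median correction, 72.4 kcal/mol by the calculation: 0.3 kcal/mol apart, inside the margin.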